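Bonds to make and break in `C[Se@:9](=[O:4])[C:8]1(c2ccco2)CC[CH2:3]1>>C[Se:9][OH:4].c1coc([C:8]2=[CH:3]CC2)c1`: H3-O4 forms, while H3-C3 and C8-Se9 break. The step drawn here, read from left to right, is a selenoxide syn elimination. The reactant `C[Se@:9](=[O:4])[C:8]1(c2ccco2)CC[CH2:3]1` is a cyclobutane, a four-membered ring of carbons, with the selenium attached at C8. Se9 is a stereocentre as drawn and carries a methyl group, the doubly bonded O4 and C8. C8 has no hydrogen: besides Se9 it bears a furan ring, joined through the carbon next to the furan oxygen, and its two ring neighbours, C3 and a methylene carbon. C3 is a ring methylene, and H3 is one of its two hydrogens. At the saddle point the reacting atoms form a ring of five atoms. Two products come apart. In `C[Se:9][OH:4]`, Se9-O4 drops to a single bond, O4 bears the former H3, and Se9 bears the methyl group and O4. In `[CH:3]1=[C:8](c2ccco2)CC1`, a cyclobutene, C3-C8 rises to a double bond, and C3 bears one hydrogen.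

Counted from the reactant at its lowest located minimum: electronic energies, gas phase, geometries from B3LYP-D3(BJ)/def2-SVP throughout. Between M06-2X/def2-TZVP and ωB97M-V/def2-TZVP this step's barrier moves by +1.0 kcal/mol: from 26.7 kcal/mol to 27.7 kcal/mol. In its class the 151 steps computed alike have a median move of +0.7 kcal/mol; the middle eight tenths reach from +0.4 kcal/mol to +1.1 kcal/mol: this step lies inside that span. For a next step of this class computed alike, add the class's median to its barrier at M06-2X/def2-TZVP and allow 0.4 kcal/mol either way for the barrier at ωB97M-V/def2-TZVP: eight of ten or more of the steps counted came within the allowance. Left as it stands, this step's 26.7 kcal/mol at M06-2X/def2-TZVP lies 1.0 kcal/mol from its barrier at ωB97M-V/def2-TZVP; after the median is added the sum, 27.4 kcal/mol, stands 0.3 kcal/mol away, within the allowance. None of the 151 steps counted is this step.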